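`CC(=O)/[CH:4]=[N+:2](/C)[O-:8].O=C(C(F)(F)F)[CH:6]=[CH2:1]`

The ring to watch has five atoms, C4, N2, O8, C1 and C6, and the step that closes it is `CC(=O)/[CH:4]=[N+:2](/C)[O-:8].O=C(C(F)(F)F)[CH:6]=[CH2:1]>>CC(=O)[C@@H:4]1[N:2](C)[O:8][CH2:1][C@H:6]1C(=O)C(F)(F)F`. As drawn, from left to right, this step is a 1,3-dipolar cycloaddition of a nitrone to an alkene. On the left stand two separate molecules. In the nitrone, a double bond joins C4 to N2, and C4 carries an acetyl group and one hydrogen. N2 bears a methyl group and the positive charge, while O8, bonded to N2, bears the negative charge. The other molecule is a vinyl ketone with a trifluoromethyl group on the far side of its carbonyl. Its double bond runs from C6, which carries the trifluoroacetyl group, to C1, a methylene end. On the right stands one neutral molecule, an isoxazolidine, a saturated ring with its nitrogen and oxygen next to each other. Two bonds are new. C4-C6 forms between the nitrone carbon and the alkene carbon that holds the trifluoroacetyl group. O8-C1 forms between the nitrone oxygen and the methylene end. C4-N2 drops to a single bond, and C6-C1 drops to a single bond. N2 and O8 carry no formal charge on the right. The new C4-C6 bond puts the two carbonyl groups on adjacent ring carbons. C4 and C6 each end up with four different groups, and the product is drawn with a defined configuration at both stereocentres. Both reaction energies are differences between the separate, relaxed molecules of the two sides, product side less reactant side; the level is B3LYP-D3(BJ)/def2-SVP in the gas phase, for geometries and harmonic frequencies too; throughout this class two molecules become one; free energies are for ideal gases at 298.15 K, each species at 1 atm. A correction of +17.5 kcal/mol leads from this step's reaction energy of -27.4 kcal/mol in electronic energy to -9.9 kcal/mol in free energy. Two molecules end as one, so free motion has turned into vibration: the entropy term alone comes to +14.7 kcal/mol; zero-point energy and thermal enthalpy make up the other +2.8 kcal/mol of the correction. Whatever the class, over 22,021 computed steps in which two molecules become one, the largest with 28 non-hydrogen atoms, the correction has a median of +18.1 kcal/mol, and four in five lie between +16.1 kcal/mol and +19.7 kcal/mol; a step of an unknown class can go by this: add 18.1 kcal/mol to its electronic reaction energy, give or take 2.0 kcal/mol. That margin comes from the classes counted, most of them cycloadditions, and does not hold for every class: many steps that join two molecules add only about 15 kcal/mol. Counting this class alone, 493 steps give a median correction of +17.5 kcal/mol, four in five between +16.6 kcal/mol and +18.5 kcal/mol; the step told here stands inside that range. With the class known, add 17.5 kcal/mol to a further step's electronic reaction energy to get the one in free energy, with a margin of 1.0 kcal/mol, as far as that range reaches from the median; neither margin says how accurate a reaction energy is at this level: each measures the spread of the correction. This step by the coarser rule: -9.3 kcal/mol, against -9.9 kcal/mol from the calculation, a gap of 0.6 kcal/mol, inside that rule's margin of 2.0 kcal/mol. With the class's median, -27.4 kcal/mol plus 17.5 kcal/mol, the estimate for this step, -9.9 kcal/mol, meets the computed value to the tenth; the nearer estimate is the class's.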